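A methyl group sits on each of two ring carbons in the step `C[C:2]1=[CH:4][C@H:1](C)[C:8](=[O:3])[CH2:5]1>>C[C:2](/[CH:4]=[CH:1]\C)=[CH2:5].[C-:8]#[O+:3]`: on C1, next to the carbonyl carbon C8, and on C2, which is double-bonded to C4. The other neighbour of C8 is the methylene carbon C5. The ring of the reactant has five members.

As drawn, from left to right, this step is a cheletropic loss of carbon monoxide from a cyclic ketone to a diene. The bonds C1-C8 and C5-C8 break, C1-C4 and C2-C5 rise to double bonds, and C4-C2 drops to a single bond. C8 departs with O3 as carbon monoxide.

The forecaster reasoned that the barrier would reflect the cost of stretching two carbon-carbon sigma bonds at once. That cost should fall due before the conjugation and the carbon-oxygen triple bond have developed. The forecaster reasoned that two carbon-carbon sigma bonds and a carbonyl double bond would be traded for a carbon-oxygen triple bond, a conjugated diene and an extra particle. It expected the reaction to be uphill on electronic energy alone.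

The level is ωB97M-V/def2-TZVP//B3LYP-D3(BJ)/def2-SVP in the gas phase and the energies are given in electronic energy, unless something else is named; a barrier is counted from the reactant at its lowest located minimum. The question now is how high the saddle point stands. With the saddle point and the minima on both sides kept as optimised at B3LYP-D3(BJ)/def2-SVP, the barrier in electronic energy above the reactant at its lowest located minimum in the gas phase comes to 57.5 kcal/mol at B3LYP-D3(BJ)/def2-SVP, 57.0 kcal/mol at B3LYP/6-31G(d), 59.8 kcal/mol at M06-2X/6-31G(d), 61.3 kcal/mol at PBE0-D3(BJ)/def2-TZVP and 60.6 kcal/mol at ωB97M-V/def2-TZVP. The blind forecast of 50.0 kcal/mol for the barrier in electronic energy above the reactant at its lowest located minimum at ωB97M-V/def2-TZVP//B3LYP-D3(BJ)/def2-SVP in the gas phase was 10.6 kcal/mol too low.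

Three comparisons start from the level of the geometries. In the first, in electronic energy in the gas phase, the change from B3LYP-D3(BJ)/def2-SVP to B3LYP/6-31G(d)//B3LYP-D3(BJ)/def2-SVP moves the barrier, counted from the reactant at its lowest located minimum, by 0.5 kcal/mol, which counts as about the same. In the second, in electronic energy in the gas phase, the change from B3LYP-D3(BJ)/def2-SVP to M06-2X/6-31G(d)//B3LYP-D3(BJ)/def2-SVP raises the barrier, counted from the reactant at its lowest located minimum, by 2.3 kcal/mol. In the third, in electronic energy in the gas phase, the change from B3LYP-D3(BJ)/def2-SVP to PBE0-D3(BJ)/def2-TZVP//B3LYP-D3(BJ)/def2-SVP raises the barrier, counted from the reactant at its lowest located minimum, by 3.9 kcal/mol.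

The medium comes last, and four continuum treatments are on hand. In the first pair, going from the gas phase to a conductor-like polarizable continuum model of toluene at B3LYP-D3(BJ)/def2-SVP, in electronic energy, raises the barrier, counted from the reactant at its lowest located minimum, by 1.2 kcal/mol, while going from the gas phase to the SMD (solvation model based on density) continuum model of toluene at B3LYP-D3(BJ)/def2-SVP, in electronic energy, raises the barrier, counted from the reactant at its lowest located minimum, by 2.6 kcal/mol. In the second pair, going from the gas phase to a conductor-like polarizable continuum model of acetonitrile at B3LYP-D3(BJ)/def2-SVP, in electronic energy, raises the barrier, counted from the reactant at its lowest located minimum, by 2.1 kcal/mol, while going from the gas phase to the SMD (solvation model based on density) continuum model of acetonitrile at B3LYP-D3(BJ)/def2-SVP, in electronic energy, raises the barrier, counted from the reactant at its lowest located minimum, by 3.5 kcal/mol.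

At the end of the step stand the diene `C=C(C)/C=C\C` and carbon monoxide `[C-]#[O+]`. The calculation yields a reaction energy of 25.5 kcal/mol in electronic energy between the minima at the two ends of the path at ωB97M-V/def2-TZVP//B3LYP-D3(BJ)/def2-SVP in the gas phase. Beside it stands a reaction energy of 29.5 kcal/mol in electronic energy between the minima at the two ends of the path at B3LYP-D3(BJ)/def2-SVP in the gas phase. A further figure is a reaction energy of 28.1 kcal/mol in electronic energy between the separate, relaxed molecules of the two sides at ωB97M-V/def2-TZVP//B3LYP-D3(BJ)/def2-SVP in the gas phase. The blind forecast of 14.0 kcal/mol for the reaction energy in electronic energy between the separate, relaxed molecules of the two sides at ωB97M-V/def2-TZVP//B3LYP-D3(BJ)/def2-SVP in the gas phase was 14.1 kcal/mol too low.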